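Let us begin with what the forecaster could see, and what not. It had the drawn structures, the list of bonds that change, the level and the medium. It had no number from any calculation. You can put yourself in the same seat. The reactant is `CN(C=O)[C:4](O)([OH:6])[CH3:9]`, and the products are `CN(C=O)[C:4](O)=[O:6]` and `[CH4:9]`.

What do the drawings alone tell you? C4 carries a methyl group, two hydroxyl groups and a nitrogen. Between reactant and products, C4-C9 breaks, O6-H6 breaks and C9-H6 forms. In the product C4-O6 is drawn as a double bond. The four reacting atoms C4, O6, H6 and C9 make a ring of four at the saddle point. There is one reactant molecule, and nothing else is drawn beside it.

How did the forecast go from there? The forecaster reasoned that the hydrogen would have to be handed over inside this small ring with no helper molecule. It expected the methyl carbon to take on carbanion character while the hydrogen sat largely on oxygen, and it thought that this should make the step very costly. The forecaster argued that the lone pairs of the second hydroxyl group and of the nitrogen should steady the growing positive character at C4. It also expected the products to be more stable than the reactant, which should bring the cost down somewhat. For the geometry, the forecaster pictured the oxygen-hydrogen bond as stretched and the new carbon-hydrogen bond as only partly made. With cleavage advanced and hydrogen transfer partly done, the forecaster concluded that the transition state would be central.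

Now to the saddle point itself. The calculation gives C9-H6 at 1.53 Å and O6-H6 at 1.17 Å and C4-C9 at 2.20 Å at the transition state. A word on terms: by bond order is meant the Wiberg bond order in the IAO basis, by charge the IAO charge, at B3LYP-D3(BJ)/def2-SVP on the data set's geometries. How is the electron density spread over the ring? The calculation puts C9 with a charge of -0.71 e at the transition state and C4 with a charge of 0.61 e. On how far the bonds have changed: C4-C9 has made 68% of its change in bond order, and C9-H6 has made 30% of its change in bond order. On the same pair, at the transition state, C4-C9 is further along than C9-H6. For the third bond, O6-H6 has made 51% of its change in bond order at the transition state. Over the whole ring, on average the three forming and breaking bonds stand at 49% of their change in bond order.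

How high is the saddle point? Before any energy you need the convention: the level is B3LYP-D3/TZVP in the gas phase and the energies are given in electronic energy, unless something else is named; a barrier is counted from the reactant as the data set optimised it on its own. The RGD1 data set reports no path followed from this saddle point at a DFT level; it assigned the saddle point to this reaction with a trained classifier; the energies, at B3LYP-D3/TZVP, are the set's own, and the bond orders and charges are ours, at B3LYP-D3(BJ)/def2-SVP on the set's geometries. The calculation gives a barrier of 73.7 kcal/mol in electronic energy at B3LYP-D3/TZVP in the gas phase (above the reactant as the data set optimised it on its own). For the two sides of the reaction it gives a -10.4 kcal/mol reaction energy in electronic energy at B3LYP-D3/TZVP in the gas phase (between the molecules of the two sides, each as the data set optimised it on its own). The way back has an 84.0 kcal/mol reverse barrier in electronic energy at B3LYP-D3/TZVP in the gas phase (above the separate products, each as the data set optimised it on its own).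

Now take the items one by one. On the barrier: the blind forecast of 70.0 kcal/mol for the barrier in electronic energy at B3LYP-D3/TZVP in the gas phase (above the reactant as the data set optimised it on its own) was 3.7 kcal/mol too low. On the new bond to the methyl carbon: the blind forecast of 1.45 Å for C9-H6 at the transition state was 0.08 Å too short, which counts as a hit. On the bond from oxygen to the hydrogen: the forecast of 1.25 Å for O6-H6 was 0.08 Å too long, which counts as a hit. On the look of the saddle point: the blind forecast that the transition state would be central holds: this is a central transition state.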